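The forecaster thought first of what the ring gives up. The reactant `C[c:1]1[cH:3][cH:2][c:6](N)[nH]1` is a five-membered ring with one nitrogen, a methyl group on C1 and an amino group on C6. These two carbons flank the ring nitrogen. In the product `C[C@@:1]12[CH:3]=[CH:2][C@:6]1(N)N2` they are joined directly, so the nitrogen, C1 and C6 make up a three-membered ring, and C1, C6, C2 and C3 a four-membered one. As drawn, C6-C1 forms, C6-C2 drops to a single bond, C2-C3 rises to a double bond, and C1-C3 drops to a single bond.

The forecaster reasoned that the closure would destroy the stabilization of the conjugated ring and would create two small rings in its place. It reasoned also that a thermal closure of this kind should be disfavoured by orbital symmetry. The methyl and amino groups were expected to stabilize the reactant somewhat, and the forecaster judged that they would give next to nothing back at the bridgehead carbons. From all this a very high barrier was expected. The forecaster assumed that the product would lie well above the reactant, and it inferred that the transition state should therefore look like the product. The separation of C1 and C6 was expected to have contracted a good part of the way toward a single bond at that point.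

What has to be known before any of this can be weighed? To begin with, whether the change happens in one go. On that, the path runs in one stage, and the saddle point carries a single imaginary frequency of 435i cm-1. The reacting atoms C1 and C6 form a ring of three atoms there with the bridging nitrogen.

How close have the two carbons come? The optimised structures show C6-C1 at 1.86 Å at the transition state, against C6-C1 at 1.49 Å at the product end of the path. On that distance, the blind forecast of 1.98 Å for C6-C1 at the transition state came out 0.12 Å too long, which counts as a hit.

A length alone does not tell how much of a bond exists. For that a convention is needed: the bond orders are of Wiberg's kind, in the IAO basis and the charges are IAO charges, at B3LYP-D3(BJ)/def2-SVP. At the new contact the analysis finds a C6-C1 bond order of 0.42 at the transition state. Around the carbon chain stand a C6-C2 bond order of 0.98, a C2-C3 bond order of 1.65 and a C1-C3 bond order of 1.19. Measured along its own course, C6-C1 has covered 40% of the way to its product bond order.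

Does charge move between the two carbons that are joining? C6, the carbon with the amino group, goes from 0.15 e on C6 at the reactant end of the path to 0.33 e on C6 at the transition state. C1, the carbon with the methyl group, goes from 0.05 e on C1 at the reactant end of the path to -0.06 e on C1 at the transition state.

Where along the path does the saddle point then lie? The blind forecast that the transition state would be late does not hold: the saddle point is early.

What remains is the energy, and an energy needs its terms stated: barriers are counted from the minimum at the reactant end of the path; unless something else is named they are given in electronic energy, in the gas phase, at M06-2X/def2-TZVP//B3LYP-D3(BJ)/def2-SVP. How does the bicyclic product stand against the five-membered ring? Between the two the calculation finds a 75.8 kcal/mol reaction energy in electronic energy between the minima at the two ends of the path at M06-2X/def2-TZVP//B3LYP-D3(BJ)/def2-SVP in the gas phase. And how high is the climb to the saddle point? The closure of C6-C1 has a 95.8 kcal/mol barrier in electronic energy above the minimum at the reactant end of the path at M06-2X/def2-TZVP//B3LYP-D3(BJ)/def2-SVP in the gas phase. Set against this number, the blind forecast of 75.0 kcal/mol for the barrier in electronic energy above the minimum at the reactant end of the path at M06-2X/def2-TZVP//B3LYP-D3(BJ)/def2-SVP in the gas phase came out 20.8 kcal/mol too low.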